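`[CH:7]#[N+:1][CH2-:4].CC(C)[C:5]#[C:2]C>>CC(C)[C:5]1=[C:2](C)[CH2:4][N:1]=[CH:7]1`

`C[C:7]#[N+:1][CH2-:4].CC(C)[C:5]#[C:2]C>>CC(C)[C:5]1=[C:2](C)[CH2:4][N:1]=[C:7]1C`

The two reactions drawn here belong to one class: read from left to right, each is a 1,3-dipolar cycloaddition of a nitrile ylide to an alkyne.

The hydrogen member and the methyl member differ at one position: C7 carries a hydrogen atom in the hydrogen member and a methyl group in the methyl member. One partner in each reaction is the nitrile ylide, a three-atom chain in which C7 is triple-bonded to N1, a nitrogen with a formal positive charge, and N1 is singly bonded to C4, a methylene carbon with a formal negative charge. The other partner, common to both members, is an alkyne with a triple bond between C5 and C2; C5 bears an isopropyl group and C2 bears a methyl group. In both members two bonds form, C7-C5 and C4-C2, and C5-C2 drops to a double bond. No bond breaks as drawn. The varied group stands directly on a reacting atom: C7 is the ylide terminus that takes the new bond to C5. Each product is an uncharged five-membered ring made up of C5, C2, C4, N1 and C7, in which N1 is doubly bonded to C7 and C4 remains a methylene carbon.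

Two barriers that lie 1.0 kcal/mol or less apart count as too close to call; the numbers compared are electronic energies at B3LYP-D3(BJ)/def2-SVP; no structure is optimised anew in the solvent model: the geometries are the gas-phase ones; the zero of both barriers is the separated molecules.

The hydrogen member comes to a barrier of 9.8 kcal/mol in the gas phase, the methyl member to one of 8.6 kcal/mol: the two lie 1.2 kcal/mol apart, and the methyl member has the lower barrier.

In a conductor-like polarizable continuum model of acetonitrile the calculation gives 12.2 kcal/mol for the hydrogen member and 10.3 kcal/mol for the methyl member; the gap is 1.9 kcal/mol, and the lower barrier is the methyl member's.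

Set against the gas phase, the conductor-like model of acetonitrile moves the hydrogen member's barrier by +2.4 kcal/mol and the methyl member's by +1.7 kcal/mol: the gap (the methyl member's barrier less the hydrogen member's) goes from -1.2 kcal/mol to -1.9 kcal/mol and so moves by 0.7 kcal/mol.

Taking the counted pairs of the class together, 136 pairs of 153 reactions, by size, the median move is 1.8 kcal/mol for a barrier and 0.5 kcal/mol for a gap, and eight gaps of ten move by 0.9 kcal/mol or less; the order that is called in the gas phase, in 99 pairs, stands in the conductor-like model of acetonitrile in 89, is turned round in none and is too close to call in 10; this pair is one of those counted.

For a further pair of this class, the gap in the gas phase stands for the gap in the conductor-like model of acetonitrile, give or take 0.9 kcal/mol in eight cases of ten; a single barrier is another matter: its median move, 1.8 kcal/mol, is at least twice the gap's, 0.5 kcal/mol; how true the continuum model is lies outside these numbers.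

This pair's gap moves by 0.7 kcal/mol, within the 0.9 kcal/mol that eight of ten keep; the pair's order holds: the methyl member has the lower barrier in the gas phase and in the conductor-like model of acetonitrile.

How often such an estimate holds was counted on some computed cases of the class; for further cases it may hold less often.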